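A: Start with the drawing, `C/[N:1]=[N:8]/[C:5](=O)[OH:3]`. N1 carries a methyl group and is doubly bonded to N8. N8 is bonded to C5, and C5 carries a carbonyl oxygen and the hydroxyl oxygen O3.

B: And the product?

A: `C[N:1]1[N:8]([OH:3])[C:5]1=O`. N1, N8 and C5 now make a ring of three atoms, the carbonyl oxygen stays on C5, and the hydroxyl group sits on N8.

B: Then the list of changes can be read straight off. C5-N1 forms. O3-N8 forms. C5-O3 breaks. The reacting atoms N1, N8, C5 and O3 make a ring of four atoms at the transition state.

A: A forecaster who saw only the structures reasoned from there. It thought that closing the small ring and moving the hydroxyl group would both be costly. The forecaster argued that a carbon-oxygen bond would be traded for a weaker nitrogen-oxygen bond, so the product should lie above the reactant. With no acid or base to help, it expected a very high barrier.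

B: What did it say on the sequence?

A: The forecaster reasoned that N1 and C5 should already be close. It reasoned that the ring closure would push electron density toward N8, which should then prompt the hydroxyl group to leave C5 for N8. So it expected a first movement and a second one over a single saddle. Because it expected a product above the reactant, the transition state should look like the product.

B: Before any values, the conventions.

A: On energies, unless something else is named, an energy here is an electronic energy at B3LYP-D3(BJ)/def2-SVP in the gas phase, and a barrier is counted from the minimum at the reactant end of the path. On bonds, by bond order is meant the Wiberg bond order in the IAO basis.

B: Where do the three changing bonds stand at the start of the stretch?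

A: The calculation gives this starting position: at 1% of the stretch of the path in which the bonds change the electronic energy at B3LYP-D3(BJ)/def2-SVP in the gas phase is 31.2 kcal/mol above the minimum at the reactant end of the path, with C5-N1 at 1.87 Å (bond order 0.14), O3-N8 at 2.23 Å (0.04), C5-O3 at 1.35 Å (1.05).

B: Now I want to know which contact moves next, the one from C5 to N1 or the one from O3 to N8.

A: On the sequence: the blind forecast that C5-N1 would change before O3-N8 along the path holds: along the path C5-N1 changes before O3-N8. For the bond that has to go, along the path C5-N1 changes before C5-O3.

B: Is that one continuous motion or does it divide?

A: On the shape of the path: the blind forecast that the path would run in two stages holds: the path runs in two stages through a single transition state, with no minimum between them.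

B: Where on that stretch is the saddle?

A: According to the calculation, the transition state lies at 73% of the stretch of the path in which the bonds change. On its character: the blind forecast that the transition state would be late holds: judged by how far the bond changes have come, the transition state is late.

B: How high is it?

A: The calculation gives an 88.3 kcal/mol barrier in electronic energy above the minimum at the reactant end of the path at B3LYP-D3(BJ)/def2-SVP in the gas phase. On the same geometries the second level gives a 91.7 kcal/mol barrier in electronic energy above the minimum at the reactant end of the path at ωB97M-V/def2-TZVP//B3LYP-D3(BJ)/def2-SVP in the gas phase.

B: And the estimate made from the drawing?

A: On the height: the blind forecast of 60.0 kcal/mol for the barrier in electronic energy above the minimum at the reactant end of the path at B3LYP-D3(BJ)/def2-SVP in the gas phase came out 28.3 kcal/mol too low.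

B: Then look at the far end, at the ring bond, the hydroxyl group on N8 and the old link to C5.

A: There the calculation has the atoms as follows: at 100% of the stretch of the path in which the bonds change the electronic energy at B3LYP-D3(BJ)/def2-SVP in the gas phase is 69.9 kcal/mol above the minimum at the reactant end of the path, with C5-N1 at 1.33 Å (bond order 1.15), O3-N8 at 1.52 Å (0.91), C5-O3 at 2.12 Å (0.05).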